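`C[C:10]#[N+:4][C-:9](c1ccc(Br)cc1)/[CH:6]=[C:5](/C)[CH3:2]`

Two bonds have to change on our board, H2-C10 to be made and H2-C2 to be broken, and here is the step as drawn: `C[C:10]#[N+:4][C-:9](c1ccc(Br)cc1)/[CH:6]=[C:5](/C)[CH3:2]>>C/[CH:10]=[N:4]/[C:9](c1ccc(Br)cc1)=[CH:6]\[C:5](C)=[CH2:2]`. As drawn, from left to right, this step is a [1,6] shift of hydrogen from a methyl group, cis to the dipole on the far carbon of the vinyl group, to the nitrile carbon of a C-vinyl nitrile ylide, giving a 2-azatriene.

Let us read the left side slowly. C10 is the nitrile carbon and carries a methyl group. N4 bears the formal positive charge, and C9 bears the formal negative charge, the bromophenyl ring and the vinyl group, C6 to C5. C5 holds two methyl groups, and C2 is the one that gives up H2. Tracing the chain from the old carbon of the hydrogen to its new one, we pass C2, C5, C6, C9, N4 and C10.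

Now the right side. The former H2 sits on C10, and the formal charges are gone. The skeleton is redrawn as well: C2-C5 rises to a double bond, C6-C9 rises to a double bond, C5-C6 drops to a single bond, and N4-C10 drops from a triple to a double bond. So the drawing moves one hydrogen and redistributes the double bonds along the chain.

How high is the saddle point between these two structures, how much does that height depend on the method we choose, and where does the step end in energy?

To put a number on the climb we fix our terms: the level is ωB97M-V/def2-TZVP//B3LYP-D3(BJ)/def2-SVP in the gas phase, the energies are given in electronic energy and a barrier is counted from the reactant at its lowest located minimum, unless something else is named. On those terms the step asks for a 14.2 kcal/mol barrier at ωB97M-V/def2-TZVP//B3LYP-D3(BJ)/def2-SVP in the gas phase, in electronic energy, above the reactant at its lowest located minimum.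

Now we keep the structures on the board and change only the method that prices them. The barrier in electronic energy above the reactant at its lowest located minimum in the gas phase, always with the saddle point and the minima on both sides as optimised at B3LYP-D3(BJ)/def2-SVP, comes to 10.7 kcal/mol at B3LYP-D3(BJ)/def2-SVP, 13.4 kcal/mol at M06-2X/6-31G(d), 15.0 kcal/mol at M06-2X/def2-TZVP, 10.2 kcal/mol at PBE0-D3(BJ)/def2-TZVP and 14.2 kcal/mol at ωB97M-V/def2-TZVP.

We read those values one at a time against the level that supplied the geometries. To begin, from B3LYP-D3(BJ)/def2-SVP to M06-2X/6-31G(d)//B3LYP-D3(BJ)/def2-SVP the barrier, counted from the reactant at its lowest located minimum, rises by 2.7 kcal/mol; both barriers are in electronic energy in the gas phase. Next, from B3LYP-D3(BJ)/def2-SVP to M06-2X/def2-TZVP//B3LYP-D3(BJ)/def2-SVP the barrier, counted from the reactant at its lowest located minimum, rises by 4.3 kcal/mol; both barriers are in electronic energy in the gas phase. For the third comparison, from B3LYP-D3(BJ)/def2-SVP to PBE0-D3(BJ)/def2-TZVP//B3LYP-D3(BJ)/def2-SVP the barrier, counted from the reactant at its lowest located minimum, moves by 0.5 kcal/mol: the two values count as about the same; both barriers are in electronic energy in the gas phase.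

One variation remains, the surroundings of the molecule. Two continuum models and two solvents give four comparisons. For the first solvent, at B3LYP-D3(BJ)/def2-SVP, in electronic energy, a conductor-like polarizable continuum model of acetonitrile in place of the gas phase moves the barrier, counted from the reactant at its lowest located minimum, by 0.8 kcal/mol: the two values count as about the same. Keeping that solvent and changing the model, at B3LYP-D3(BJ)/def2-SVP, in electronic energy, the SMD (solvation model based on density) continuum model of acetonitrile in place of the gas phase raises the barrier, counted from the reactant at its lowest located minimum, by 1.3 kcal/mol. Changing the solvent, at B3LYP-D3(BJ)/def2-SVP, in electronic energy, a conductor-like polarizable continuum model of toluene in place of the gas phase moves the barrier, counted from the reactant at its lowest located minimum, by 0.5 kcal/mol: the two values count as about the same. And with the model changed once more, at B3LYP-D3(BJ)/def2-SVP, in electronic energy, the SMD (solvation model based on density) continuum model of toluene in place of the gas phase moves the barrier, counted from the reactant at its lowest located minimum, by 0.9 kcal/mol: the two values count as about the same.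

That leaves our last question, where the path ends. The path ends with a reaction energy of -16.0 kcal/mol at B3LYP-D3(BJ)/def2-SVP in the gas phase, in electronic energy, between the minima at the two ends of the path. The step delivers a reaction energy of -21.8 kcal/mol at ωB97M-V/def2-TZVP//B3LYP-D3(BJ)/def2-SVP in the gas phase, in electronic energy, between the minima at the two ends of the path.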